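At the reactant end of the path the molecule is an open chain, with a ketene at one end and a vinyl group at the other. The whole change, with labels on the reacting atoms, is `O=[C:1]=[CH:3]/[CH:5]=[C:9](/OC(F)(F)F)[CH:6]=[CH2:2]>>O=[C:1]1[CH2:2][CH:6]=[C:9](OC(F)(F)F)[CH:5]=[CH:3]1`.

Read the left side along the chain. C1 is the ketene carbon: it carries the oxygen by a double bond and is joined to C3 by a second double bond. C3 is joined by a single bond to C5, C5 by a double bond to C9, and C9 carries the trifluoromethoxy group. From C9 a single bond runs to C6, and C6 is double-bonded to C2, the methylene end of the chain. On the right side stands a six-membered ring with a ketone in it, and the trifluoromethoxy group is still in place on that ring.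

Going from left to right, C1-C2 forms, and it is the one new bond; nothing breaks. C3-C5 rises to a double bond. C9-C6 rises to a double bond. C1-C3 drops to a single bond, C5-C9 drops to a single bond, and C6-C2 drops to a single bond.

As drawn, from left to right, this step is a six-electron ring closure of a dienylketene to a cyclohexa-2,4-dienone.

For everything below, energies are given in electronic energy at B3LYP-D3(BJ)/def2-SVP in the gas phase, unless something else is named, and a barrier is counted from the minimum at the reactant end of the path. Likewise, bond orders are Wiberg bond orders in the IAO basis.

The atoms to watch are C1 and C2, the ketene carbon and the methylene end of the chain. How far apart are they low on the climb? 3% into the stretch of the path in which the bonds change, the electronic energy at B3LYP-D3(BJ)/def2-SVP in the gas phase stands at 3.4 kcal/mol above the minimum at the reactant end of the path; C1-C2 is 2.58 Å long (bond order 0.08).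

Where does the transition state lie? The transition state comes at 38% of the stretch of the path in which the bonds change. How far have the bond changes come at that place? Judged by how far the bond changes have come, the transition state is early. How high is it? The climb comes out as a barrier of 7.4 kcal/mol in electronic energy above the minimum at the reactant end of the path at B3LYP-D3(BJ)/def2-SVP in the gas phase. Beside it stands a barrier of 10.8 kcal/mol in electronic energy above the minimum at the reactant end of the path at ωB97M-V/def2-TZVP//B3LYP-D3(BJ)/def2-SVP in the gas phase.

In how many stages does the path run from the open chain to the ring? The path has a single stage. At what place on the stretch does the new bond C1-C2 reach its midpoint? C1-C2 is half changed at 54% of the stretch of the path in which the bonds change.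

Look once more at C1 and C2, now past the transition state. 94% into the stretch of the path in which the bonds change, the electronic energy at B3LYP-D3(BJ)/def2-SVP in the gas phase stands at 19.3 kcal/mol below the minimum at the reactant end of the path; C1-C2 is 1.67 Å long (bond order 0.89). At 94% of that stretch the path is not yet at its end: the energy there lies 9.1 kcal/mol above the minimum at the product end of the path. The step has a reaction energy in electronic energy between the minima at the two ends of the path at B3LYP-D3(BJ)/def2-SVP in the gas phase that comes to -28.4 kcal/mol.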